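I begin with the groups beside the moving bond, and case A comes first: `c1(OCC(O)=O)cc[c:5]2[c:7](-[c:2]3[cH:4]ccc[c:6]3[Cl:3])[n:1]n(C)c2c1Cl`. Of the four atoms beside the axis of case A, C6 bears a chlorine, C4 bears a hydrogen, C5 belongs to a fused ring and N1 is bare. The origin of geometries and energies is a neural network potential named OrbMol v2. In this drawing C2 belongs to a benzene ring. C7 sits in a ring holding N1 and a methylated nitrogen, and that ring is fused to a benzene ring. The fused benzene ring carries a further chlorine and an oxyacetic acid arm. The step, each time, is the passage of two joined aromatic rings through a common plane. I keep that motion in mind as I read the other drawings.

Next I take case B: `C(C1CC1)N(c1c2[n:14]([c:10]([cH:15]cc2)-[c:9]2[cH:11]cc(OC)c[c:12]2Cl)[n:8]c1CC)CC1CC1`. Around C10-C9 of case B, C15 bears a hydrogen, N14 belongs to a fused ring, C11 bears a hydrogen and C12 bears a chlorine. Here C10 stands on a ring fused through N14 to a ring holding N8. That second ring carries an ethyl group and a nitrogen with cyclopropylmethyl groups. The ring of C9 carries a methoxy group.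

Then I take case C: `s1c(C(NC[C@H](N)C(O)=O)=O)[cH:18][c:16]2c1cc[cH:23][c:21]2-[c:22]1[cH:19]cc(Cl)c[c:17]1Cl`. Next to the axis of case C, C17 bears a chlorine, C19 bears a hydrogen, C16 belongs to a fused ring and C23 bears a hydrogen. Here C21 stands on a benzene ring fused to a ring holding sulfur. The sulfur ring carries an amide that leads to an amino acid chain. A further chlorine sits opposite C22. The molecules differ in more than the groups next to the axis. How do the barriers rank?

Before I touch any energy, I walk each pair of rings through the turn. I write down the atoms that meet on each edge and the twist at each point. At the transition state C6 of case A faces N1 and C4 faces C5. The twist about C2-C7 of case A goes from about 55° before the turn to 0° at the transition state and to about 55° after the turn. On the edge where C6 of case A faces N1, the closest contact at the saddle point is Cl3···N1 at 2.87 Å.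

I move to the second drawing and make the same notes. In the flat form of case B N14 lines up with C11, and C15 with C12. The twist of one ring against the other of case B reads 0° in the transition state, against about 65° before the turn and about 60° after the turn. On the edge where N14 of case B faces C11, the closest contact at the transition state is N8···H11 at 1.94 Å.

I finish the geometry with the third drawing. In the flat form of case C C16 lines up with C19, and C23 with C17. The twist about C21-C22 of case C reads 2° in the transition structure, against about 65° before the turn and about 65° after the turn. Where C16 of case C passes C19, H18···H19 closes to 1.62 Å at the saddle.

Now I set energies beside those geometries. The scale is gas-phase electronic energy, from the first minimum. I read a climb of 5.3 kcal/mol to the saddle point for case A and a saddle point 11.1 kcal/mol above the start for case B. I also read a saddle point 17.5 kcal/mol above the start for case C. One starting conformer of each molecule was followed. I check each end against its start. End minus start of case A comes to 0.0 kcal/mol, and the two count as level. The end of case B lies at 0.1 kcal/mol against the start, which counts as level. The end of case C lies at 0.1 kcal/mol against the start, which counts as level. Each molecule has a single located saddle point here, and others may exist. I keep the origin of these energies in view. The potential imitates ωB97M-V with def2-TZVPD. I can now answer my question. From the lowest barrier to the highest the order is case A, case B, case C.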